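The question: how high is the barrier of the step `O=[S:1]1CCCC1.C[C:2](=[O:9])[O:8][OH:5]>>O=[S:1]1(=[O:5])CCCC1.C[C:2]([OH:9])=[O:8]`, and which numbers can rightly carry that name?

The first partner is a five-membered ring of four carbons and one sulfur. S1 carries one oxygen and two methylene carbons. On the second partner, C2 carries a methyl group, the doubly bound O9 and the singly bound O8, and a chain runs on from O8 through O5 to H5. As drawn, the S1-O5 bond forms and the H5-O9 bond forms, while O5-H5 and O5-O8 break. C2-O9 drops to a single bond and O8-C2 rises to a double bond. As drawn, from left to right, this step is an oxidation of a sulfoxide to a sulfone by a peracid.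

Three questions are open. How high does the saddle point stand above the complex of the two partners? How far does that figure move with the kind of energy, and how far with the level of theory on unchanged geometries? Where does the step end?

What follows is electronic energy at ωB97M-V/def2-TZVP on geometries from B3LYP-D3(BJ)/def2-SVP in the gas phase wherever nothing else is named, with each barrier counted from the complex of the two partners. The calculation finds a barrier in electronic energy above the complex of the two partners at ωB97M-V/def2-TZVP//B3LYP-D3(BJ)/def2-SVP in the gas phase that comes to 22.0 kcal/mol.

The kind of energy is the first thing to vary. Zero-point energy is the vibrational energy that a molecule retains even at absolute zero. With that term in place, the saddle point stands at a barrier in electronic energy with zero-point energy above the complex of the two partners at ωB97M-V/def2-TZVP//B3LYP-D3(BJ)/def2-SVP in the gas phase that comes to 21.7 kcal/mol. Enthalpy comes next, with a barrier in enthalpy above the complex of the two partners at ωB97M-V/def2-TZVP//B3LYP-D3(BJ)/def2-SVP in the gas phase that comes to 21.0 kcal/mol. The free energy then brings a barrier in free energy (harmonic, 1 atm) above the complex of the two partners at ωB97M-V/def2-TZVP//B3LYP-D3(BJ)/def2-SVP in the gas phase that comes to 24.1 kcal/mol. A separate treatment of the low modes gives a barrier in free energy (low modes after Grimme, 1 atm) above the complex of the two partners at ωB97M-V/def2-TZVP//B3LYP-D3(BJ)/def2-SVP in the gas phase that comes to 22.9 kcal/mol. The standard state is the final setting, and the computed figure there is a barrier in free energy (harmonic, 1 M) above the complex of the two partners at ωB97M-V/def2-TZVP//B3LYP-D3(BJ)/def2-SVP in the gas phase that comes to 24.1 kcal/mol. Its counterpart with the low modes treated separately is a barrier in free energy (low modes after Grimme, 1 M) above the complex of the two partners at ωB97M-V/def2-TZVP//B3LYP-D3(BJ)/def2-SVP in the gas phase that comes to 22.9 kcal/mol.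

The same terms can also be followed on the level that produced the geometries. There, going from electronic energy to electronic energy with zero-point energy at B3LYP-D3(BJ)/def2-SVP in the gas phase moves the barrier, counted from the complex of the two partners, by 0.3 kcal/mol, which counts as about the same. On that same level, going from electronic energy to enthalpy at B3LYP-D3(BJ)/def2-SVP in the gas phase moves the barrier, counted from the complex of the two partners, by 1.0 kcal/mol, which counts as about the same. For the free energy, going from electronic energy to free energy (harmonic, 1 atm) at B3LYP-D3(BJ)/def2-SVP in the gas phase raises the barrier, counted from the complex of the two partners, by 2.1 kcal/mol.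

The level of theory is the second thing to vary. In the calculation, keeping the structures of the saddle point and of the minima on both sides as B3LYP-D3(BJ)/def2-SVP gave them, the barrier in electronic energy above the complex of the two partners in the gas phase is 12.2 kcal/mol at B3LYP-D3(BJ)/def2-SVP, 10.7 kcal/mol at B3LYP/6-31G(d), 10.6 kcal/mol at B3LYP-D3(BJ)/def2-TZVP, 20.4 kcal/mol at ωB97X-D/def2-TZVP and 22.0 kcal/mol at ωB97M-V/def2-TZVP. Each of these can be set against the level of the geometries. The first comparison is this: going from B3LYP-D3(BJ)/def2-SVP to B3LYP/6-31G(d)//B3LYP-D3(BJ)/def2-SVP, in electronic energy in the gas phase, lowers the barrier, counted from the complex of the two partners, by 1.5 kcal/mol. Next, going from B3LYP-D3(BJ)/def2-SVP to B3LYP-D3(BJ)/def2-TZVP//B3LYP-D3(BJ)/def2-SVP, in electronic energy in the gas phase, lowers the barrier, counted from the complex of the two partners, by 1.6 kcal/mol. Finally, going from B3LYP-D3(BJ)/def2-SVP to ωB97X-D/def2-TZVP//B3LYP-D3(BJ)/def2-SVP, in electronic energy in the gas phase, raises the barrier, counted from the complex of the two partners, by 8.2 kcal/mol.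

The remaining question is where the step leads. The step has a -63.6 kcal/mol reaction energy in electronic energy between the minima at the two ends of the path at B3LYP-D3(BJ)/def2-SVP in the gas phase. It also has a -78.4 kcal/mol reaction energy in electronic energy between the minima at the two ends of the path at ωB97M-V/def2-TZVP//B3LYP-D3(BJ)/def2-SVP in the gas phase.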